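The question is which bonds have to be made and broken in the step `FC(F)[C:4]#[C:5][CH2:3][O:6][CH:7]=[CH2:8]>>FC(F)[C:4]([CH2:8][CH:7]=[O:6])=[C:5]=[CH2:3]`, what stands at the reacting atoms, and what barrier the step has. C8-C4 has to be made and O6-C3 has to be broken: one carbon-carbon bond forms and one carbon-oxygen bond is lost. The step drawn here, read from left to right, is a propargyl Claisen-type [3,3]-sigmatropic rearrangement to an allene. The reactant is an open-chain ether. O6 has two carbon neighbours: on one side a vinyl group, in which C7 bears one hydrogen and is doubly bonded to the terminal methylene carbon C8, and on the other side the methylene carbon C3. C3 is bonded to C5, and C5 is triply bonded to C4. Neither alkyne carbon bears a hydrogen. C4 carries the difluoromethyl group, whose carbon holds two fluorines and one hydrogen and is not one of the reacting atoms. That group is the one substituent on the reacting atoms other than hydrogen. At the saddle point the reacting atoms C8, C7, O6, C3, C5 and C4 form a ring of six atoms. Four further bonds change as drawn: C7-O6 rises to a double bond, C8-C7 drops to a single bond, C3-C5 rises to a double bond, and C5-C4 drops from a triple to a double bond. The product holds a new aldehyde group, with C7 and its hydrogen doubly bonded to O6, and a new allene unit running through C4, C5 and the terminal methylene C3. C4 now bears the difluoromethyl group and the methylene C8, which links it to the aldehyde carbon. On geometries from B3LYP-D3(BJ)/def2-SVP throughout: electronic energies in the gas phase, with barriers from the reactant at its lowest located minimum. Between B3LYP/def2-SVP and B3LYP-D3(BJ)/def2-SVP this step's barrier moves by -2.3 kcal/mol: from 26.0 kcal/mol to 23.7 kcal/mol. Among the 112 steps of its class computed alike the median move is -2.3 kcal/mol; between -3.9 kcal/mol and -1.1 kcal/mol lie eight of ten: this step lies inside that span. What to allow for on a next step of this class computed alike: 1.6 kcal/mol around the barrier at B3LYP/def2-SVP with the class's median added, as in eight of ten or more of these steps. On this step itself 26.0 kcal/mol with the median added gives 23.7 kcal/mol, 0.0 kcal/mol from the 23.7 kcal/mol at B3LYP-D3(BJ)/def2-SVP: within that allowance; taken as it is, the barrier at B3LYP/def2-SVP misses that at B3LYP-D3(BJ)/def2-SVP by 2.3 kcal/mol; this step is itself among the 112 steps counted.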